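`C=CC[N:7]=[N+:9]=[N-:1].COB(OC)[C:2]#[CH:6]`

I start with the bonds. N7-C2 forms. N1-C6 forms. Nothing in the drawing is marked as breaking outright. Those are the two new links I have to account for.

Now the molecules. The azide is `C=CC[N:7]=[N+:9]=[N-:1]`. N7 carries the allyl group, N9 is the middle nitrogen with the formal positive charge, N1 is the terminal nitrogen with the formal negative charge. The alkyne is `COB(OC)[C:2]#[CH:6]`. C2 carries the boron, which holds two methoxy groups. C6 is the terminal carbon and carries a hydrogen. The product is `C=CC[n:7]1[n:9][n:1][cH:6][c:2]1B(OC)OC`. I trace its ring: N7, N9, N1, C6, C2, and back to N7. Five atoms. So the substituted nitrogen ends up next to the boron-bearing carbon, and the terminal nitrogen ends up next to the carbon that holds the hydrogen. The allyl double bond is drawn the same on both sides. I leave it alone.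

My questions are these. Where on the path does the transition state lie? How high is the climb? Is there one stage of bond change, or several? How far along the path is each new bond when it is at the midpoint of its change?

I need conventions for what comes next. On the bonding measures, the charges are IAO charges and the bond orders are of Wiberg's kind, in the IAO basis. On the energies, the level is B3LYP-D3(BJ)/def2-SVP in the gas phase and the energies are given in electronic energy, unless something else is named; a barrier is counted from the complex of the two partners.

I go to the reactant end and look at the two gaps between the partners. 1% into the stretch of the path in which the bonds change, the electronic energy at B3LYP-D3(BJ)/def2-SVP in the gas phase stands at 9.7 kcal/mol above the complex of the two partners; N7-C2 is 2.55 Å long (bond order 0.05), N1-C6 is 2.43 Å long (0.09).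

Next I want the top of the profile. Where is it? In the calculation, the transition state lies at 30% of the stretch of the path in which the bonds change. I look at the same two contacts at that place. 30% into the stretch of the path in which the bonds change, the electronic energy at B3LYP-D3(BJ)/def2-SVP in the gas phase stands at 17.7 kcal/mol above the complex of the two partners; N7-C2 is 2.31 Å long (bond order 0.23), N1-C6 is 1.98 Å long (0.42). As a verdict on position, judged by how far the bond changes have come, the transition state is early.

Now the height. The path's own value is a barrier of 17.7 kcal/mol in electronic energy above the complex of the two partners at B3LYP-D3(BJ)/def2-SVP in the gas phase. A second treatment of the same geometries yields a barrier of 22.8 kcal/mol in electronic energy above the complex of the two partners at ωB97M-V/def2-TZVP//B3LYP-D3(BJ)/def2-SVP in the gas phase.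

Next question: the shape of the change. The computed answer is that along the path the bonds change in one stage.

Then the midpoints of the two new bonds. For the link at the boron-bearing carbon, N7-C2 is half changed at 62% of the stretch of the path in which the bonds change. For the link at the terminal carbon, N1-C6 is half changed at 44% of that stretch.

One place is left, the product end. I look at the ring bonds once the five atoms are joined, and at where the energy stands. 99% into the stretch of the path in which the bonds change, the electronic energy at B3LYP-D3(BJ)/def2-SVP in the gas phase stands at 47.0 kcal/mol below the complex of the two partners; N7-C2 is 1.46 Å long (bond order 1.15), N1-C6 is 1.38 Å long (1.31).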